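For the step `COc1ccc([N+:4]([BH3-:7])=[CH2:6])cc1>>COc1ccc([N:4]([BH2:7])[CH3:6])cc1`, what happens along the path from its reactant end to its product end, where does the transition state lie, and how high is the barrier?

H7-C6 has to form and B7-H7 has to break. In the reactant `[BH3-:7][N+:4](=[CH2:6])c1ccc(OC)cc1`, N4 carries the formal positive charge and is doubly bonded to the methylene carbon C6, while B7 carries the formal negative charge and three hydrogens, H7 among them. N4 is also bonded to a six-membered aromatic ring, and that ring bears a methoxy group para to the nitrogen. In the product `[BH2:7][N:4]([CH3:6])c1ccc(OC)cc1`, C6 is a methyl carbon with the former H7 as its third hydrogen, and B7 holds two hydrogens. Both formal charges are gone from the drawing. C6-N4 drops to a single bond. The ring and the methoxy group are drawn alike on both sides, and both sides hold the same atoms, so nothing enters or leaves.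

As drawn, from left to right, this step is a hydride shift from boron to carbon in the Lewis adduct of a borane and an imine. The step starts from the Lewis adduct of the borane and the imine, and the B-N bond stays; this calculation treats that adduct alone, in the gas phase.

Two matters now go to the calculation: the place of the transition state and its height. Both need a common measure. What follows is electronic energy at B3LYP-D3(BJ)/def2-SVP in the gas phase wherever nothing else is named, with each barrier counted from the minimum at the reactant end of the path. By bond order is meant the Wiberg bond order in the IAO basis, by charge the IAO charge. Along the path the bonds change in one stage.

Where in that stretch does the transition state lie? The transition state comes at 18% of the stretch of the path in which the bonds change.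

How far have the bond changes come at that saddle point? Judged by how far the bond changes have come at the transition state, 14% on average (under 40% early, over 60% late), the transition state is early; the per cent of the stretch says where it lies on the way, which is another measure.

How high is the barrier? The calculation gives a barrier in electronic energy above the minimum at the reactant end of the path at B3LYP-D3(BJ)/def2-SVP in the gas phase that comes to 28.0 kcal/mol. Beside it stands a barrier in electronic energy above the minimum at the reactant end of the path at ωB97M-V/def2-TZVP//B3LYP-D3(BJ)/def2-SVP in the gas phase that comes to 27.5 kcal/mol.

The atoms to follow along the path are H7, B7 and C6. 26% into the stretch of the path in which the bonds change, the electronic energy at B3LYP-D3(BJ)/def2-SVP in the gas phase stands at 27.5 kcal/mol above the minimum at the reactant end of the path; H7-C6 is 1.86 Å long (bond order 0.15), B7-H7 is 1.28 Å long (0.73).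

The same two bonds, B7-H7 and H7-C6, come up again at the next point to read. 94% into that stretch the energy stands at 0.2 kcal/mol; H7-C6 is 1.12 Å long (bond order 0.88), B7-H7 is 1.96 Å long (0.05). At 94% of that stretch the path is not yet at its end: the energy there lies 30.5 kcal/mol above the minimum at the product end of the path. The step shows a -30.3 kcal/mol reaction energy in electronic energy between the minima at the two ends of the path at B3LYP-D3(BJ)/def2-SVP in the gas phase.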